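What sits at the reacting atoms as drawn? In `CC(=O)OCc1cccc[n:7]1` the ring nitrogen N7 is bonded to two ring carbons, and one of these carries a methylene group bonded to the oxygen of an acetate ester. In `C[C:6](=[O:8])[O:3][OH:1]` O1 stands between O3 and H1, and O3 is bonded to the carbonyl carbon C6, which also carries O8 through a double bond and bears a methyl group.

What are the two molecules on the left? The pyridine ring has six atoms, five carbons and one nitrogen, and the molecule that holds it is a pyridine with an ester side chain. Its partner is peracetic acid. The step is drawn as `CC(=O)OCc1cccc[n:7]1.C[C:6](=[O:8])[O:3][OH:1]>>CC(=O)OCc1cccc[n+:7]1[O-:1].C[C:6]([OH:8])=[O:3]`.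

As drawn, from left to right, this step is an oxidation of a pyridine at nitrogen to its N-oxide by a peracid.

What stands on the product side? In `CC(=O)OCc1cccc[n+:7]1[O-:1]`, the N-oxide of the pyridine, N7 has three neighbours, the two ring carbons and O1, with a formal positive charge on N7 and a formal negative charge on O1. Beside it stands `C[C:6]([OH:8])=[O:3]`, acetic acid, with the former H1 on O8.

Which bonds are new and which are gone? Two bonds form, N7-O1 and H1-O8. Two bonds break, O1-H1 and O1-O3. O1 passes from O3 to N7, and H1 passes from O1 to O8.

What becomes of the bonds at C6? C6-O8 drops to a single bond, and O3-C6 rises to a double bond. O3 is the carbonyl oxygen of the acetic acid, and O8 is its hydroxyl oxygen.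

The geometries come from B3LYP-D3(BJ)/def2-SVP and stay the same at both levels; a reaction energy is the difference between the separate, relaxed molecules of the two sides; the comparison is of electronic energies in the gas phase. This step's reaction energy is -26.9 kcal/mol at B3LYP-D3(BJ)/def2-SVP and -25.5 kcal/mol at B3LYP-D3(BJ)/def2-TZVP: a shift of +1.4 kcal/mol. For this class (58 counted steps), the shift has a median of +0.9 kcal/mol, eight of ten from +0.8 kcal/mol to +1.5 kcal/mol; among those counted, this step lies inside that span. Given a further step of the class, add 0.9 kcal/mol to the value at B3LYP-D3(BJ)/def2-SVP, and the result estimates that step's reaction energy at B3LYP-D3(BJ)/def2-TZVP, usually to within 0.6 kcal/mol, as far as that span reaches from the median; it is the shift's spread that the margin measures: how near either level comes to the true value is another matter. Worked on this step, -26.9 kcal/mol plus 0.9 kcal/mol makes -26.0 kcal/mol; the calculation at B3LYP-D3(BJ)/def2-TZVP has -25.5 kcal/mol; the difference, 0.5 kcal/mol, is inside the margin.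

How often such an estimate holds was counted on some computed cases of the class; for further cases it may hold less often.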